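`COC(=O)OC[CH2:2][C:5](=O)[N:6]=[N+:1]=[N-:7]`

What has to be known first? Which groups sit on the reacting atoms. C5 carries a doubly bonded oxygen and the azide chain N6, N1, N7. C2, a methylene group, stands next to C5 and is joined to a second methylene group, which holds the oxygen of a methyl carbonate. The reaction as drawn is `COC(=O)OC[CH2:2][C:5](=O)[N:6]=[N+:1]=[N-:7]>>COC(=O)OC[CH2:2][N:6]=[C:5]=O.[N:1]#[N:7]`. The drawing fixes what must change: C2-N6 forms, C2-C5 breaks, N6-N1 breaks, and C5-N6 rises to a double bond, while N1 and N7 leave as dinitrogen. The step drawn here, read from left to right, is a Curtius rearrangement.

How high should such a step be, and how much energy should it release? The forecaster reasoned that the carbonate group sat too remote to influence the migration. It thought a primary alkyl group a modest migrator, so the barrier should lie in the upper part of the range it had in mind. The forecaster reasoned that the reaction energy should be strongly negative, since the extremely strong triple bond of dinitrogen would form and the isocyanate should be stable.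

A number needs a stated basis: the level is ωB97M-V/def2-TZVP//B3LYP-D3(BJ)/def2-SVP in the gas phase and the energies are given in electronic energy, unless something else is named; a barrier is counted from the reactant at its lowest located minimum.

How high is the saddle point, then? The calculation finds a 28.9 kcal/mol barrier in electronic energy above the reactant at its lowest located minimum at ωB97M-V/def2-TZVP//B3LYP-D3(BJ)/def2-SVP in the gas phase. The blind forecast of 28.0 kcal/mol for the barrier in electronic energy above the reactant at its lowest located minimum at ωB97M-V/def2-TZVP//B3LYP-D3(BJ)/def2-SVP in the gas phase came out 0.9 kcal/mol too low, which counts as a hit.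

Is that the only number a careful reader needs? The vibrations have yet to enter. Their first correction brings a 25.7 kcal/mol barrier in electronic energy with zero-point energy above the reactant at its lowest located minimum at ωB97M-V/def2-TZVP//B3LYP-D3(BJ)/def2-SVP in the gas phase. Next comes a 26.2 kcal/mol barrier in enthalpy above the reactant at its lowest located minimum at ωB97M-V/def2-TZVP//B3LYP-D3(BJ)/def2-SVP in the gas phase. Then comes a 24.8 kcal/mol barrier in free energy (harmonic, 1 atm) above the reactant at its lowest located minimum at ωB97M-V/def2-TZVP//B3LYP-D3(BJ)/def2-SVP in the gas phase. What of the softest vibrations? Their separate treatment yields a 25.1 kcal/mol barrier in free energy (low modes after Grimme, 1 atm) above the reactant at its lowest located minimum at ωB97M-V/def2-TZVP//B3LYP-D3(BJ)/def2-SVP in the gas phase.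

One choice is still open. The standard state of a free energy says at what fixed concentration a dissolved species is taken to be, where a gas is taken at a fixed pressure. With that choice changed, the step shows a 24.8 kcal/mol barrier in free energy (harmonic, 1 M) above the reactant at its lowest located minimum at ωB97M-V/def2-TZVP//B3LYP-D3(BJ)/def2-SVP in the gas phase and a 25.1 kcal/mol barrier in free energy (low modes after Grimme, 1 M) above the reactant at its lowest located minimum at ωB97M-V/def2-TZVP//B3LYP-D3(BJ)/def2-SVP in the gas phase.

From where is all this counted? The minimum at the reactant end of the path is a starting point of its own. That start gives a 28.9 kcal/mol barrier in electronic energy above the minimum at the reactant end of the path at ωB97M-V/def2-TZVP//B3LYP-D3(BJ)/def2-SVP in the gas phase.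

Where does the step lead? The path ends with a reaction energy in electronic energy between the minima at the two ends of the path at ωB97M-V/def2-TZVP//B3LYP-D3(BJ)/def2-SVP in the gas phase that comes to -54.5 kcal/mol. Beside it stands a reaction energy in electronic energy between the minima at the two ends of the path at B3LYP-D3(BJ)/def2-SVP in the gas phase that comes to -46.4 kcal/mol. One last question concerns the molecules of each side once they stand apart. For them the calculation has a reaction energy in electronic energy between the separate, relaxed molecules of the two sides at ωB97M-V/def2-TZVP//B3LYP-D3(BJ)/def2-SVP in the gas phase that comes to -52.3 kcal/mol. The blind forecast of -45.0 kcal/mol for the reaction energy in electronic energy between the separate, relaxed molecules of the two sides at ωB97M-V/def2-TZVP//B3LYP-D3(BJ)/def2-SVP in the gas phase came out 7.3 kcal/mol too high.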